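`[CH:5]#[N+:8][O-:2].C[CH:1]=[S:7]`

Take the ring of five atoms in which the bonds change: C5, N8 and O2 come from one molecule, C1 and S7 from the other. Here is the reaction as drawn: `[CH:5]#[N+:8][O-:2].C[CH:1]=[S:7]>>C[C@@H:1]1[O:2][N:8]=[CH:5][S:7]1`. As drawn, from left to right, this step is a 1,3-dipolar cycloaddition of a nitrile oxide to a thiocarbonyl group.

Read the left side with me. You see C5 carrying one hydrogen and joined to N8 by a triple bond. N8 carries a positive formal charge, and O2, bonded to it, a negative one. In the second molecule, C1 carries a methyl group and one hydrogen, and a double bond joins it to S7.

Now the right side. What is new? Two bonds form, C5-S7 and O2-C1. Each end of the chain C5, N8, O2 meets one end of the pair C1, S7. Go round the ring and you pass C1, O2, N8, C5 and S7, then arrive back at C1. What else differs in the structures? S7-C1 drops to a single bond, and C5-N8 is drawn as a double bond on this side. N8-O2 is drawn single on both sides, and both formal charges are gone. Count the atoms as well: every atom of the two molecules stays in the ring or on it, and C5 keeps its hydrogen.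

Now you can walk the path, and here is a word on conventions: energies are given in electronic energy at B3LYP-D3(BJ)/def2-SVP in the gas phase, unless something else is named, and a barrier is counted from the complex of the two partners. For the bonds, note that by bond order is meant the Wiberg bond order in the IAO basis, by charge the IAO charge. The path has a single stage.

Where does the transition state lie? The transition state comes at 32% of the stretch of the path in which the bonds change. How far have the two forming bonds come there? The two forming bonds have made 24% of their change in bond order at the transition state, on average: by that measure (under 40% early, over 60% late) it is early; where it lies on the way, in per cent of the stretch, is another measure. And how high is it? The calculation finds a 6.8 kcal/mol barrier in electronic energy above the complex of the two partners at B3LYP-D3(BJ)/def2-SVP in the gas phase. Beside it stands a 9.1 kcal/mol barrier in electronic energy above the complex of the two partners at ωB97M-V/def2-TZVP//B3LYP-D3(BJ)/def2-SVP in the gas phase.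

Now turn your eye to C5-S7 and O2-C1. At 49% of the stretch of the path in which the bonds change the electronic energy at B3LYP-D3(BJ)/def2-SVP in the gas phase is 3.7 kcal/mol above the complex of the two partners, with C5-S7 at 2.25 Å (bond order 0.53), O2-C1 at 2.18 Å (0.38).

Stay with C5-S7 and O2-C1. At 99% of that stretch the energy is -33.4 kcal/mol, with C5-S7 at 1.82 Å (bond order 1.02), O2-C1 at 1.54 Å (0.88). At 99% of that stretch the path is not yet at its end: the energy there lies 3.0 kcal/mol above the minimum at the product end of the path. For the step as a whole, the calculation gives a reaction energy of -36.4 kcal/mol in electronic energy between the minima at the two ends of the path at B3LYP-D3(BJ)/def2-SVP in the gas phase. On the same geometries the more reliable ωB97M-V/def2-TZVP puts this step's reaction energy about 7 kcal/mol lower than B3LYP-D3(BJ)/def2-SVP does, which would make it about -43 kcal/mol.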